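Here is the question for the board: at the transition state, how long is the bond between the acetyl carbon and the pyridinium nitrogen, and what bond order does it carry? Let us write out the step as drawn: `C(C[C@H]1[C@H](C=CC2=C[C@H](C)C[C@@H]([C@@H]21)OC)C)[C@@H]1C[C@H](CC(O1)=O)[OH:8].C[C:7]([n+:1]1ccc(N(C)C)cc1)=O.C(=O)([O-:5])C(C)C>>C[C:7](=O)[O:8][C@H]1CC(O[C@@H](C1)CC[C@H]1[C@@H](C)C=CC2=C[C@H](C)C[C@@H]([C@@H]21)OC)=O.CC(C([OH:5])=O)C.CN(C)c1cc[n:1]cc1`. As drawn, the step is an acyl transfer from an acyl pyridinium ion to an alcohol, with a carboxylate taking the proton.

Now we read the drawing. The alcohol oxygen O8 carries H8 and stands on a carbon of a six-membered lactone ring, and that carbon has a methylene group on each side. C7 is the carbonyl carbon of the acetyl group. It is bonded to N1, the ring nitrogen, which bears the formal positive charge, and the dimethylamino group stands on the ring carbon opposite N1. The isobutyrate carries its negative charge on O5.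

Comparing the two sides of the arrow, O8-C7 forms and H8-O5 forms, while C7-N1 breaks and O8-H8 breaks. In the products the acetyl group is bonded to O8, the former H8 is bonded to O5, and the pyridine ring is neutral. How close is O8 to C7 in the transition structure? And where does H8 stand between O8 and O5?

The optimised transition state has 1.94 Å for O8-C7 and 1.27 Å for H8-O5 and 1.53 Å for C7-N1 and 1.15 Å for O8-H8 in the transition structure. Beside these we write a C7-N1 distance of 1.47 Å at the path's reactant end and an O8-H8 distance of 0.98 Å at the reactant end of the path. For the new bonds we add an O8-C7 distance of 1.36 Å at the product end and an H8-O5 distance of 0.98 Å at the end of the path.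

What do these distances look like as bond orders? One note for the board: Wiberg bond orders were computed with GFN2-xTB. Around C7 we find a bond order of 0.33 for O8-C7 at the saddle next to a bond order of 0.82 for C7-N1. Around H8 we see a bond order of 0.35 for H8-O5 next to a bond order of 0.47 for O8-H8.

How large is the barrier, and where does the step come out? For the energies, the measure is gas-phase electronic energy, from the reactant-side minimum; at the reactant end the molecules form a single complex. The geometries and energies were computed with OrbMol v2, which is a neural network potential. The potential stands in for ωB97M-V/def2-TZVPD. A small network trained on related steps at the potential's target DFT level corrected each electronic energy. For this step the climb comes out as a 12.7 kcal/mol barrier. For the step as a whole, we write down a -10.7 kcal/mol reaction energy, between the two end minima, the products staying together as one complex. The barrier counts from one conformer and arrangement of the partners, and a lower one may exist. Zero-point energy is missing from the electronic energies, and a hydrogen moves in this step. At the end of this path the pyridine has left the carbon; a shallow tetrahedral adduct on the way is not ruled out at the reference level.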